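We start with what the forecaster could see: the two structures, the bonds that change, the level and the medium. It could see no number of the calculation, so let us stand where it stood and read the drawing slowly.

We write the step on the board: `C[CH:6]=[CH2:3].N#Cc1ccc([C:4](=[O:5])[O:7][OH:1])cc1>>C[C@@H:6]1[CH2:3][O:1]1.N#Cc1ccc([C:4]([OH:5])=[O:7])cc1`. As drawn, from left to right, this step is an epoxidation of an alkene by a peracid (the Prilezhaev reaction). Partner A is `[CH2:3]=[CH:6]C`, which bears C3 and C6, and partner B is `N#Cc1ccc([C:4](=[O:5])[O:7][OH:1])cc1`, which bears O1, H1, C4, O5 and O7.

The drawing asks for three new bonds, C3-O1, C6-O1 and H1-O5, and for two broken ones, O1-H1 and O1-O7. The methyl group stands on C6, C3 is the methylene end, and the cyano group stands para on the ring of partner B. In the drawn product O1 bridges C3 and C6, and H1 has moved over to O5.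

The forecaster reasoned that partner A would act as the nucleophile and the weak oxygen-oxygen bond as the electrophilic site. It expected the methyl group on C6 to lower the barrier and the cyano group to make partner B a better electrophile. It also expected the loss of translational and rotational entropy to add to the electronic hurdle. From these terms the forecaster inferred a value for the free-energy barrier.

The methyl group should stabilize positive charge at C6, so the forming bond to C3 should be slightly shorter than the one to C6. Both forming bonds should stay long because the step should be strongly exothermic. From that exothermicity, the long forming bonds and an oxygen-oxygen bond only modestly stretched, the forecaster concluded that the transition state would be early.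

Now we leave that side of the board and open the calculation. The saddle point carries a single imaginary frequency of 432i cm-1, so we have one motion to think about. On the methylene end the optimised structure has C3-O1 at 2.08 Å at the transition state. The forecast of 2.00 Å for C3-O1 is 0.08 Å shorter than the calculated value and counts as a hit. At the methyl-bearing carbon we find C6-O1 at 2.11 Å. The forecast of 2.10 Å for C6-O1 is 0.01 Å shorter than the calculated value and counts as a hit. For scale, the epoxide ring has C3-O1 at 1.43 Å at the product end of the path and C6-O1 at 1.44 Å.

Next comes the bond that has to give way, with O1-O7 at 1.42 Å at the reactant end of the path and O1-O7 at 1.82 Å at the transition state. The hydrogen has to travel from one oxygen to another, and its starting bond stands at O1-H1 at 0.99 Å at the reactant end of the path. O1-H1 at the transition state, 1.01 Å, is shorter than H1-O5, 1.64 Å.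

Lengths alone are awkward to compare between different bonds, so we want a common yardstick. A word on terms for what comes next: charges are IAO charges and bond orders are Wiberg bond orders in the IAO basis, at B3LYP-D3(BJ)/def2-SVP. How far has each bond come at the saddle point? C3-O1 stands at 33% of its change in bond order at the transition state, and C6-O1 stands at 30% of its change in bond order. For the peroxide link, O1-O7 stands at 46% of its change in bond order. On the hydrogen's side, H1-O5 stands at 14% of its change in bond order, and O1-H1 stands at 9% of its change in bond order. The several forming and breaking bonds have made 27% of their change in bond order on average. The blind forecast that the transition state would be early holds: the transition state is early. Along the path the bonds change in one stage, and along the path O1-H1 lags behind O1-O7.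

What about the electrons moving between the two molecules? Partner A has given up 0.33 e of charge at the transition state, and partner B has taken up 0.33 e of charge at the transition state. Where does that charge land on partner B? O7 carries a charge of -0.16 e on O7 at the reactant end of the path and a charge of -0.34 e on O7 at the transition state.

That leaves the energies, which we have kept for the end of the board. The setting, unless another is named: free energy (harmonic, 1 M), ωB97M-V/def2-TZVP//B3LYP-D3(BJ)/def2-SVP, the gas phase, with a barrier measured from the separated molecules. For the whole step we have a reaction energy that comes to -49.1 kcal/mol between the separate, relaxed molecules of the two sides, in free energy (harmonic, 1 M) at ωB97M-V/def2-TZVP//B3LYP-D3(BJ)/def2-SVP in the gas phase. The climb to the saddle point comes out as a 30.1 kcal/mol barrier above the separated molecules, in free energy (harmonic, 1 M) at ωB97M-V/def2-TZVP//B3LYP-D3(BJ)/def2-SVP in the gas phase. The blind forecast of 20.0 kcal/mol for the barrier in free energy (harmonic, 1 M) above the separated molecules at ωB97M-V/def2-TZVP//B3LYP-D3(BJ)/def2-SVP in the gas phase lies 10.1 kcal/mol under the calculated value.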